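`C[C:1](C)([CH3:8])[C@H:4](N)[CH:5]=O`

A: The quaternary carbon C1 carries three methyl groups, one of them C8, and is bonded to C4. C4 carries an amino group and a hydrogen and is bonded to C5, the aldehyde carbon. The reaction as drawn is `C[C:1](C)([CH3:8])[C@H:4](N)[CH:5]=O>>C[C:1](C)=[CH:4]N.O=[CH:5][CH3:8]`.

B: Which bonds change?

A: C1-C8 breaks and C4-C5 breaks, C8-C5 forms, and C1-C4 rises to a double bond. So the methyl group C8 passes from C1 to C5, and the other fragment leaves as an amine with a carbon-carbon double bond. At the saddle point the reacting atoms form a ring of four atoms.

B: Where was that saddle point found?

A: It and the minima on both sides were optimised at B3LYP-D3(BJ)/def2-SVP in the gas phase. Every other level is a single point on those geometries.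

B: How high is the barrier at the geometry's own level? And how far does the number differ from level to level?

A: Unless something else is named, an energy here is an electronic energy at B3LYP-D3(BJ)/def2-SVP in the gas phase, and a barrier is counted from the minimum at the reactant end of the path. The methyl transfer faces a 78.4 kcal/mol barrier in electronic energy above the minimum at the reactant end of the path at B3LYP-D3(BJ)/def2-SVP in the gas phase.

B: The next level, on the same geometries?

A: That single point yields a 78.6 kcal/mol barrier in electronic energy above the minimum at the reactant end of the path at B3LYP/def2-SVP//B3LYP-D3(BJ)/def2-SVP in the gas phase.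

B: And the remaining one?

A: There the calculation has an 81.7 kcal/mol barrier in electronic energy above the minimum at the reactant end of the path at M06-2X/def2-TZVP//B3LYP-D3(BJ)/def2-SVP in the gas phase.

B: What about the two ends of the path?

A: The geometry's own level brings a reaction energy in electronic energy between the minima at the two ends of the path at B3LYP-D3(BJ)/def2-SVP in the gas phase that comes to 11.2 kcal/mol. The next single point brings a reaction energy in electronic energy between the minima at the two ends of the path at B3LYP/def2-SVP//B3LYP-D3(BJ)/def2-SVP in the gas phase that comes to 9.2 kcal/mol. The remaining one brings a reaction energy in electronic energy between the minima at the two ends of the path at M06-2X/def2-TZVP//B3LYP-D3(BJ)/def2-SVP in the gas phase that comes to 13.4 kcal/mol.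

B: Back to the barrier. How far does each single point stand from the geometry's own level?

A: Set against B3LYP-D3(BJ)/def2-SVP, B3LYP/def2-SVP//B3LYP-D3(BJ)/def2-SVP moves the barrier, counted from the minimum at the reactant end of the path, by 0.1 kcal/mol, which counts as about the same, both in electronic energy in the gas phase.

B: And the other one?

A: Set against B3LYP-D3(BJ)/def2-SVP, M06-2X/def2-TZVP//B3LYP-D3(BJ)/def2-SVP raises the barrier, counted from the minimum at the reactant end of the path, by 3.3 kcal/mol, both in electronic energy in the gas phase.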